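How much does the barrier of this step depend on the calculation, and what do I allow for on a next step of its kind?

Let us start with the groups on the reacting atoms, which can be read off the drawing: `COC(=O)c1ccc([C@H:1]2[CH:6]=[CH:9][CH2:7][O:3][S@@:8]2=O)cc1>>COC(=O)c1ccc(/[CH:1]=[CH:6]\[CH:9]=[CH2:7])cc1.O=[S:8]=[O:3]`.

The step drawn here, read from left to right, is a retro-hetero-Diels-Alder loss of sulfur dioxide from a sultine to a diene.

The reactant, `COC(=O)c1ccc([C@H:1]2[CH:6]=[CH:9][CH2:7][O:3][S@@:8]2=O)cc1`, holds a six-membered ring of C1, C6, C9, C7, O3 and S8. C1 is a stereocentre: it bears one hydrogen and a benzene ring, and that benzene ring carries a methyl ester group in the para position. S8, also a stereocentre, stands between C1 and O3 and carries a second oxygen, doubly bonded and outside the ring; this unlabelled oxygen stays on sulfur. C6 and C9 each bear one hydrogen and share the double bond of the ring. C7 is a methylene group between C9 and O3.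

Two bonds break, C1-S8 and C7-O3. These are the two ring bonds that tie S8 and O3 to the carbon atoms, and C1, C6, C9 and C7 remain one chain of four. C1-C6 rises to a double bond, C9-C7 rises to a double bond, C6-C9 drops to a single bond, and O3-S8 rises to a double bond. At the saddle point the reacting atoms form a ring of six atoms, and the transition state is endo.

Two molecules leave this step. One is `O=[S:8]=[O:3]`, in which S8 now bears its two oxygens and nothing else. The other is the diene `[CH2:7]=[CH:9]/[CH:6]=[CH:1]\c1ccc(C(=O)OC)cc1`, in which C1 keeps its hydrogen and the substituted benzene ring, C7 is a methylene end, and the new C1-C6 double bond is drawn with the benzene ring and C9 on the same side.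

Electronic energies in the gas phase, barriers from the reactant at its lowest located minimum; both levels on geometries from B3LYP-D3(BJ)/def2-SVP.

From B3LYP-D3(BJ)/def2-SVP to B3LYP-D3(BJ)/def2-TZVP this step's barrier goes from 22.4 kcal/mol to 18.1 kcal/mol: by -4.3 kcal/mol.

Of its class 78 steps are computed alike: for them that move has a median of -4.6 kcal/mol, and eight of ten lie between -5.3 kcal/mol and -3.2 kcal/mol: this step lies inside that span.

Add the class's median to a barrier at B3LYP-D3(BJ)/def2-SVP: in eight of ten or more of these steps the sum lay within 1.4 kcal/mol of the barrier at B3LYP-D3(BJ)/def2-TZVP; on a next step of the class allow for as much.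

This step's own sum, 17.8 kcal/mol, misses its barrier at B3LYP-D3(BJ)/def2-TZVP by 0.3 kcal/mol: within the allowance.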